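Take the reaction as drawn, `C[C:1]#[N+:3][CH2-:9].C[C:2]#[C:4]c1ccc(Cl)cc1>>C[C:1]1=[N:3][CH2:9][C:2](C)=[C:4]1c1ccc(Cl)cc1`, and ask which bonds have to be made and which broken: C1-C4 and C9-C2 are the two to make, and no bond breaks outright. The step drawn here, read from left to right, is a 1,3-dipolar cycloaddition of a nitrile ylide to an alkyne. What do you have on the left? The nitrile ylide is a chain of three reacting atoms, with a triple bond between C1 and N3 and a further bond from N3 to C9. N3 carries a formal positive charge, and C9 carries a formal negative one. The alkyne has its triple bond between C2 and C4. And what do you find on the right? You find one neutral molecule built on a five-membered ring of four carbons and one nitrogen. In that ring, C4-C2 is drawn as a double bond, and the triple bond of the ylide appears as a carbon-nitrogen double bond between C1 and N3. What sits at the reacting atoms? C1 and C2 each carry a methyl group, C4 carries a para-chlorophenyl ring, and C9 carries two hydrogens. By reaction energy is meant the difference between the separate, relaxed molecules of the two sides; the comparison is of electronic energies in the gas phase; the geometries come from B3LYP-D3(BJ)/def2-SVP and stay the same at both levels. This step's reaction energy is -89.1 kcal/mol at M06-2X/def2-TZVP and -94.8 kcal/mol at ωB97M-V/def2-TZVP; that is a shift of -5.7 kcal/mol. Over 296 counted steps of this class, the shift has a median of -4.8 kcal/mol, eight of ten from -5.7 kcal/mol to -4.2 kcal/mol; this step is among those counted and lies at the lower end of that span. For a further step of this class, take 4.8 kcal/mol off its reaction energy at M06-2X/def2-TZVP to estimate the one at ωB97M-V/def2-TZVP; 0.9 kcal/mol is the margin, that span's farthest reach from its median; what the margin covers is the shift's spread among the counted steps, not the error of either level. Applied to this step, the rule turns -89.1 kcal/mol into -93.9 kcal/mol (less 4.8 kcal/mol); the value computed at ωB97M-V/def2-TZVP is -94.8 kcal/mol; the difference, 0.9 kcal/mol, is inside the margin.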